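In `c1cc([C:4]#[N+:8][S-:2])ccc1C1CC1.[CH:3]#[CH:7]>>c1cc(-[c:4]2[n:8][s:2][cH:7][cH:3]2)ccc1C1CC1`, which bonds have to be made and which broken: what becomes of C4-C3, S2-C7, C4-N8 and C3-C7? The step drawn here, read from left to right, is a 1,3-dipolar cycloaddition of a nitrile sulfide to an alkyne. Two bonds form, C4-C3 and S2-C7, and no bond breaks outright. C4-N8 and C3-C7 stay in place as bonds, each drawn as a triple bond on the left of the arrow and as a ring bond on the right.

Who brings which atoms? The nitrile sulfide `[S-:2][N+:8]#[C:4]c1ccc(C2CC2)cc1` brings a chain of three atoms: C4, N8 and S2. S2 is the end of that chain: it carries the negative formal charge and is bonded to N8 alone. N8 carries the positive formal charge and stands between S2 and C4. What sits on C4? An aryl group, a benzene ring joined to C4 through one ring carbon. Para to that carbon, the benzene ring bears a cyclopropyl group, a three-membered carbon ring, and its remaining four positions carry hydrogen. The benzene ring and the cyclopropyl group appear unchanged on the right of the arrow.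

And the other partner? The alkyne `[CH:3]#[CH:7]` is acetylene: C3 and C7 are joined by a triple bond, and each bears one hydrogen and no other group. The labels tell you that C3 joins C4 and C7 joins S2.

What is new in the product `[cH:7]1[cH:3][c:4](-c2ccc(C3CC3)cc2)[n:8][s:2]1`? It has a five-membered ring of one sulfur, one nitrogen and three carbons. C4 now bears the aryl group, N8 and C3. S2 now bears N8 and C7, and neither S2 nor N8 carries a formal charge any more.

Geometries from B3LYP-D3(BJ)/def2-SVP; on them electronic energies in the gas phase, barriers from the separated molecules. At M06-2X/def2-TZVP this step's barrier is 12.0 kcal/mol, at ωB97M-V/def2-TZVP 10.5 kcal/mol: a move by -1.5 kcal/mol. The class's own record, 298 steps computed alike: a median move of -1.8 kcal/mol, eight of ten from -2.5 kcal/mol to -1.2 kcal/mol: this step lies inside that span. What to allow for on a next step of this class computed alike: 0.7 kcal/mol around the barrier at M06-2X/def2-TZVP with the class's median added, as in eight of ten or more of these steps. This step's own sum, 10.2 kcal/mol, misses its barrier at ωB97M-V/def2-TZVP by 0.3 kcal/mol: within the allowance.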